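`CC(=O)OCC[C@@:7]1(F)[N:4]=[N:8]1`

The question is which bonds this step breaks and makes, and what sits at its reacting atoms. C7 bears a fluorine atom and a chain of two methylene groups whose far end is the oxygen of an acetate ester, and its two remaining bonds run to N4 and N8, which carry no further group. The step as drawn is `CC(=O)OCC[C@@:7]1(F)[N:4]=[N:8]1>>CC(=O)OCC[C:7]F.[N:4]#[N:8]`. The step drawn here, read from left to right, is a loss of dinitrogen from a diazirine to a carbene. The reactant, `CC(=O)OCC[C@@:7]1(F)[N:4]=[N:8]1`, is one molecule with a three-membered ring of one carbon and two nitrogen atoms, and a double bond joins the two nitrogen atoms of that ring. Two molecules stand on the product side. The first, `CC(=O)OCC[C:7]F`, is the carbene, an open chain with the acetate ester at one end and the two-bonded carbon at the other. The second, `[N:4]#[N:8]`, is dinitrogen, a molecule of two atoms. C7-N4 breaks. C7-N8 breaks in the same step. C7 has four bonds in the reactant and two in the product, and it carries no formal charge on either side. N4-N8 is drawn double in the reactant and triple in the product, so the one new bond on the product side is a third bond between these two atoms. Both reaction energies are differences between the separate, relaxed molecules of the two sides, product side less reactant side; energies, geometries and harmonic frequencies alike come from B3LYP-D3(BJ)/def2-SVP, gas phase; the class is one in which one molecule becomes two; free energies are for ideal gases at 298.15 K, each species at 1 atm. The electronic reaction energy of this step, 14.9 kcal/mol, becomes -0.6 kcal/mol in free energy: the correction amounts to -15.5 kcal/mol. One molecule ends as two, so vibration has turned into free motion: the entropy term alone comes to -12.5 kcal/mol; the remaining -3.0 kcal/mol of the correction comes from zero-point energy and thermal enthalpy. Over all 8,144 computed steps in which one molecule becomes two, whatever their class, none larger than 24 non-hydrogen atoms, -15.1 kcal/mol is the median correction, and from -17.1 kcal/mol to -13.3 kcal/mol lie four in five; for a step whose class is not counted, that gives: electronic reaction energy less 15.1 kcal/mol, margin 2.0 kcal/mol. That margin comes from the steps counted, most of which lose a small molecule, and does not hold for every class: many steps that split a molecule take off about 18 kcal/mol. In this one class 107 steps are counted: median correction -14.3 kcal/mol, four fifths of them between -14.8 kcal/mol and -12.9 kcal/mol; the step told here stands under that range. With the class known, take 14.3 kcal/mol off a further step's electronic reaction energy to get the one in free energy, with a margin of 1.4 kcal/mol (how far that range reaches from its median); what the margin covers is the correction's spread, not the error of a reaction energy. Worked on this step, the rule by the count of molecules gives -0.2 kcal/mol; computed: -0.6 kcal/mol; 0.4 kcal/mol apart, inside the count's margin of 2.0 kcal/mol. By the class's median, 14.9 kcal/mol less 14.3 kcal/mol, the estimate for this step is 0.6 kcal/mol: a gap of 1.2 kcal/mol to the computed -0.6 kcal/mol, inside the class's margin of 1.4 kcal/mol; on this step the rule by the count of molecules is the closer of the two; since the class's margin is the longer side of the class's range, a step beyond the end nearer the median can still lie inside that margin. With the geometries unchanged, a better level, ωB97M-V/def2-TZVP, gives this step an electronic reaction energy of +8.0 kcal/mol.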